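Notes to self on the ring closure of `[H]/[N:5]=[CH:8]/C[N:3]=[C:9]=O` to `O=[C:9]1[N:3]2C[CH:8]2[NH:5]1`. Start with what is drawn. The reactant is a short chain: an imine at one end, made of N5 and C8, with a hydrogen on each of the two atoms. C8 is joined to a single methylene carbon, and that methylene carries N3 of an isocyanate group. C9 is the middle carbon of the isocyanate and sits between N3 and the oxygen. In the product N5 is bonded to C9 and C8 is bonded to N3. That gives a ring of four atoms, namely C9, N3, C8 and N5, joined along the edge between N3 and C8 to a ring of three atoms, namely N3, the methylene carbon and C8. The carbonyl oxygen stays on C9 and N5 keeps its hydrogen. On the bond list: C8-N3 forms, N5-C9 forms, C8-N5 drops to a single bond, and N3-C9 drops to a single bond. The reacting atoms make a ring of four atoms at the transition state.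

Now what a forecaster working from the structures alone thought. The forecaster reasoned that the lone pair on N5 would attack C9 as the opening move. It reasoned that negative charge would then gather on N3 and positive charge on C8, and that N3 would close onto C8 only once this separation had developed. From this the forecaster expected N5-C9 to change before C8-N3, and it expected a single transition state with two stages of bonding along the path. The forecaster argued that the small fused rings of the product should push the transition state to a late position. It also expected the loss of both double bonds and the building of both small rings to add to the barrier, and it committed to a figure on that basis.

Conventions before any number: energies are given in electronic energy at B3LYP-D3(BJ)/def2-SVP in the gas phase, unless something else is named, and a barrier is counted from the minimum at the reactant end of the path. Also, by bond order is meant the Wiberg bond order in the IAO basis.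

Walk the path from the reactant end and keep an eye on the two new contacts. The calculation gives a point to start with: 25% into the stretch of the path in which the bonds change, the electronic energy at B3LYP-D3(BJ)/def2-SVP in the gas phase stands at 22.5 kcal/mol above the minimum at the reactant end of the path; C8-N3 is 2.32 Å long (bond order 0.02), N5-C9 is 1.90 Å long (0.32).

Where is the top? According to the calculation, the transition state lies at 67% of the stretch of the path in which the bonds change. There, at the transition state, N5-C9 is further along than C8-N3. The climb comes out in the calculation as a barrier of 52.7 kcal/mol in electronic energy above the minimum at the reactant end of the path at B3LYP-D3(BJ)/def2-SVP in the gas phase. On the same geometries the calculation gives a barrier of 50.3 kcal/mol in electronic energy above the minimum at the reactant end of the path at ωB97M-V/def2-TZVP//B3LYP-D3(BJ)/def2-SVP in the gas phase. On the height: the blind forecast of 45.0 kcal/mol for the barrier in electronic energy above the minimum at the reactant end of the path at B3LYP-D3(BJ)/def2-SVP in the gas phase came out 7.7 kcal/mol too low.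

Next, look at the two ring bonds close to the product end. The calculation gives: 96% into the stretch of the path in which the bonds change, the electronic energy at B3LYP-D3(BJ)/def2-SVP in the gas phase stands at 40.9 kcal/mol above the minimum at the reactant end of the path; C8-N3 is 1.60 Å long (bond order 0.85), N5-C9 is 1.41 Å long (1.04).

What became of the other guesses? On the place of the top: the blind forecast that the transition state would be late does not hold: judged by how far the bond changes have come, the transition state is central. On the shape of the path: the forecast that the path would run in two stages does not hold: the path runs in one stage. On the sequence: the forecast that N5-C9 would change before C8-N3 along the path has the numbers leaning in its favour: they put N5-C9 ahead, though not by enough on every measure for a firm call.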